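`C[CH:8]1N[CH:5]=[N:7][NH:6][NH:4]1>>[H]/[N:6]=[N:7]/[CH2:5]N/[C:8](C)=[N:4]\[H]` Which of the three bonds that form or break has come furthest at the transition state: the bond between the two adjacent ring nitrogen atoms that each bear a hydrogen, the bond from the methyl-bearing ring carbon to its hydrogen, or the new bond from that hydrogen to the imine carbon? The reactant `C[CH:8]1N[CH:5]=[N:7][NH:6][NH:4]1` is a six-membered ring of two carbon and four nitrogen atoms, with a methyl group on the saturated carbon. The product `[H]/[N:6]=[N:7]/[CH2:5]N/[C:8](C)=[N:4]\[H]` is an open chain with an amidine end and a diazene end. As drawn, C5-H8 forms, while C8-H8 breaks and N6-N4 breaks.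

Bond by bond, the Wiberg order (IAO basis, at B3LYP-D3(BJ)/def2-SVP) at the reactant end of the path, then at the transition state, then at the product end: C5-H8 0.00, 0.27, 0.92; C8-H8 0.92, 0.57, 0.00; N6-N4 1.02, 0.32, 0.00; C8-N4 0.97, 1.42, 1.82; N7-N6 1.08, 1.59, 1.97; C5-N7 1.74, 1.33, 0.96. N6-N4 is the single bond that joins the two adjacent hydrogen-bearing nitrogen atoms of the ring, and C5-H8 links the migrating hydrogen to the ring carbon drawn with a double bond to nitrogen; of the bonds that form or break, N6-N4, which breaks, has come furthest at the transition state, 69% of its change in bond order, and C5-H8, which forms, least, 29%. C5-H8 makes up 67% of the stretching of the three forming and breaking bonds in the transition state's imaginary mode (1011i cm-1): the largest share.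

In e, and once more in the order reactant end of the path, transition state, product end, the named atoms bear these IAO charges, at B3LYP-D3(BJ)/def2-SVP: H8 0.13, 0.17, 0.15; C8 0.09, 0.17, 0.27; N4 -0.34, -0.43, -0.50; N6 -0.19, -0.34, -0.28; N7 -0.26, -0.17, -0.14; C5 0.04, 0.08, -0.05. N6 is the hydrogen-bearing ring nitrogen that lies between N7 and N4 and that becomes the terminal nitrogen of the diazene group; on the way to the transition state N6 has become more negative by 0.15 e: the largest such shift among the named atoms. The Wiberg orders of an atom's own changing bonds, summed at the reactant end of the path, then at the transition state, then at the product end: N6 (N6-N4 and N7-N6): 2.10, 1.91, 1.97, with a value at the transition state that is neither its lowest nor its highest by as much as 0.10. For this hydrogen transfer with ring opening, in which the reacting atoms form a ring of six atoms at the transition state, the calculation gives a barrier of 77.6 kcal/mol in electronic energy above the minimum at the reactant end of the path at ωB97M-V/def2-TZVP//B3LYP-D3(BJ)/def2-SVP in the gas phase.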